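`c1ccc([C:5]#[N+:4][S-:7])cc1.FC(F)(F)C[C:2]#[CH:1]>>FC(F)(F)C[c:2]1[c:5](-c2ccccc2)[n:4][s:7][cH:1]1`

`c1ccc([C:5]#[N+:4][S-:7])cc1.CC(=O)OCC[C:2]#[CH:1]>>CC(=O)OCC[c:2]1[c:5](-c2ccccc2)[n:4][s:7][cH:1]1`

The pair shown is made of two reactions of a single class: each time, from left to right as drawn, a 1,3-dipolar cycloaddition of a nitrile sulfide to an alkyne.

Both reactions share one left-hand partner, a nitrile sulfide in which a phenyl ring is bonded to C5, C5 is triply bonded to N4, and N4 is bonded to S7; N4 carries a formal positive charge and S7 a formal negative charge. The other left-hand partner in each reaction is a terminal alkyne with the triple bond C2-C1, a hydrogen on C1 and a methylene group on C2. The right-hand side of each reaction is a single molecule, in which C1, C2, C5, N4 and S7 make up a five-membered ring. Two bonds of that ring are new: C5-C2 forms between the two reactants, and S7-C1 closes the ring. The triple bonds C5-N4 and C2-C1 are gone, each of these atom pairs now being joined by a ring bond, and the formal charges on N4 and S7 are gone as well. The one change from member to member is the group on the methylene carbon: a trifluoromethyl group in the trifluoromethyl member, an acetoxymethyl group in the acetoxymethyl member. On the left-hand side this group is attached to the methylene group on the alkyne carbon C2, and on the right-hand side to the methylene group on the ring carbon C2. On both sides that methylene group stands between the changed group and C2.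

For both members the reaction energy is taken between the separate, relaxed molecules of the two sides, right-hand side less left-hand side; lower means further towards the negative; at 1.0 kcal/mol or less apart, two reaction energies are too close to call; what is compared throughout is the electronic reaction energy in the gas phase; the four numbers rest on the structures optimised at B3LYP-D3(BJ)/def2-SVP. Taken at B3LYP-D3(BJ)/def2-SVP, the reaction energy is -80.6 kcal/mol in the trifluoromethyl member's case and -79.4 kcal/mol in the acetoxymethyl member's, so that the trifluoromethyl member lies 1.2 kcal/mol lower. For the reaction energy at ωB97M-V/def2-TZVP the calculation returns -86.6 kcal/mol for the trifluoromethyl member and -85.6 kcal/mol for the acetoxymethyl member: too close to call, the difference being 1.0 kcal/mol. Subtracting the trifluoromethyl member's reaction energy from the acetoxymethyl member's gives the energy of a formal exchange: the acetoxymethyl member's reaction forwards, the trifluoromethyl member's backwards. The step from B3LYP-D3(BJ)/def2-SVP to ωB97M-V/def2-TZVP changes the reaction energy of the trifluoromethyl member by -6.0 kcal/mol and that of the acetoxymethyl member by -6.2 kcal/mol; the difference reads +1.2 kcal/mol at B3LYP-D3(BJ)/def2-SVP and +1.0 kcal/mol at ωB97M-V/def2-TZVP and so changes by 0.2 kcal/mol. For this class the count runs over 434 pairs, which draw on 325 reactions: by size, reaction energies shift by 6.5 kcal/mol in the median and differences change by 0.5 kcal/mol; eight in ten differences change by no more than 1.1 kcal/mol; of 229 pairs with a lower member at B3LYP-D3(BJ)/def2-SVP, that member is still the lower at ωB97M-V/def2-TZVP in 199, the other one in 6, and the call is too close in 24; this pair was itself counted for the class. On a further pair from this class, estimate the difference at ωB97M-V/def2-TZVP by the one at B3LYP-D3(BJ)/def2-SVP; eight times out of ten the two lie within 1.1 kcal/mol; in 199 of the 229 ranked pairs the lower member stays the same; a difference changes by 0.5 kcal/mol in the median, a reaction energy on its own shifts by 6.5 kcal/mol: at least twice as much; what is measured is the change of level, not the error of either level. For this pair the rule is off by 0.2 kcal/mol, a miss within the 1.1 kcal/mol that covers eight pairs in ten; the trifluoromethyl member lies lower at B3LYP-D3(BJ)/def2-SVP, while at ωB97M-V/def2-TZVP no lower member can be named.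

How often such an estimate holds was counted on some computed cases of the class; for further cases it may hold less often.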